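`COc1ccc([C-:8]([CH:5]=[CH2:7])[N+:9](C)=[CH2:3])cc1`

On carbon C8 of the reaction `COc1ccc([C-:8]([CH:5]=[CH2:7])[N+:9](C)=[CH2:3])cc1>>COc1ccc([C:8]2=[CH:5][CH2:7][CH2:3][N:9]2C)cc1` sit a para-methoxyphenyl group, a vinyl group and the nitrogen N9. As drawn, from left to right, this step is a 1,5-electrocyclisation of a C-vinyl azomethine ylide. In the reactant, C8 bears the formal negative charge and N9 the formal positive charge; these two charges stand on neighbouring atoms, and the molecule as a whole is neutral. N9 carries a methyl group and a double bond to the methylene end C3, which has two hydrogens and no other substituent. The vinyl group is joined to C8 through C5, which bears one hydrogen, and it ends in the methylene carbon C7, doubly bonded to C5. The methoxy group stands para to C8 on the benzene ring. The five atoms C3, N9, C8, C5 and C7 make up an open chain with a methylene carbon at each end and C8 as its middle atom. Apart from hydrogens, the chain carries two substituents: the methyl group on N9 and the aryl group on C8. The two chain ends are the atoms that join: the new bond C3-C7 forms. N9-C3 drops to a single bond, C5-C7 drops to a single bond, and C8-C5 rises to a double bond. No bond breaks, and no hydrogen changes its carbon. New in the product is a five-membered ring closed by C3-C7, in which C8 is a neutral carbon that keeps its aryl group and N9 is a neutral amine nitrogen that keeps its methyl group. Counted from the reactant at its lowest located minimum: electronic energies, gas phase, geometries from B3LYP-D3(BJ)/def2-SVP throughout. This step's barrier reads 10.5 kcal/mol at B3LYP-D3(BJ)/def2-SVP and 10.9 kcal/mol at B3LYP-D3(BJ)/def2-TZVP, a move by +0.4 kcal/mol. The 49 steps of its class computed alike show +0.5 kcal/mol in the median for that change, eight of ten between +0.3 kcal/mol and +1.0 kcal/mol: this step lies inside that span. A small median move, +0.5 kcal/mol: what counts on a next step of this class computed alike is the allowance, 0.5 kcal/mol around the barrier at B3LYP-D3(BJ)/def2-SVP with the median added: it held in eight of ten or more of these steps. This step's own sum, 11.0 kcal/mol, misses its barrier at B3LYP-D3(BJ)/def2-TZVP by 0.1 kcal/mol: within the allowance; taken as it is, the barrier at B3LYP-D3(BJ)/def2-SVP misses that at B3LYP-D3(BJ)/def2-TZVP by 0.4 kcal/mol; this step is itself among the 49 steps counted.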